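Molecule A is drawn here: `Cn1cncc1[C@@H](OCc1ccc(C#N)cc1)c1cc[c:3]([C:5]#N)[c:2](-[c:1]2[c:8]([CH2:7]O)ccc[cH:9]2)[cH:6]1`. Start at the methyl group on the nitrogen of the imidazole ring. That ring joins a carbon bearing one hydrogen, and this carbon carries two further branches. An ether oxygen leads through a methylene group to a benzene ring with a cyano group at its far end, while the other branch is a benzene ring directly attached. On that ring C2 is bonded to C1 of a third benzene ring, and here the walk reaches the moving part. The step, each time, is a rotation around the bond linking two aromatic rings, through the plane. Of the four atoms beside the axis of molecule A, C3 bears a cyano group, C6 bears a hydrogen, C8 bears a methylene carbon and C9 bears a hydrogen. OrbMol v2 (a neural network potential) gave energies and coordinates. Going through the plane brings C3 of molecule A past C9 and C6 past C8. The methylene carbon C7 carries a hydroxyl group. The group joined through C8-C7 of molecule A turns as well. The twist about C2-C1 of molecule A moves from about 60° through 2° in the transition structure to about 55°.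

Molecule B is this one: `COc1cc[c:17]([F:11])[c:13](-[c:14]2[c:12](C#N)cc([C@H]3CCc4ccc([C@@H](CC(=O)O)C5CC5)cc4O3)c[cH:16]2)[cH:15]1`. Its walk begins at the carboxylic acid, which runs through a methylene group to a carbon bearing a cyclopropyl ring. That carbon sits on a benzene ring fused to a ring containing oxygen, and the carbon beside that oxygen joins a benzene ring holding C14. Across C13-C14 lies the last ring, which also carries a methoxy group. Around C13-C14 of molecule B, C17 bears a fluorine, C15 bears a hydrogen, C12 bears a cyano group and C16 bears a hydrogen. In the flat form of molecule B C17 lines up with C16, and C15 with C12. In the form it leaves the angle between the two ring planes of molecule B is about 50°, at the transition state 0°, in the form it reaches about 50°.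

Molecule C completes the set: `Cc1nc(C)c(-c2c[c:20](Cl)[c:18](-[c:22]3[cH:19]cc(CC(=O)O)c[c:24]3[Cl:23])[cH:21]c2)nc1C(N)=O`. Here the walk starts at the primary amide on a pyrazine ring that also carries two methyl groups. The pyrazine joins a benzene ring through a single bond, and C18 of that ring is bonded to C22 of a further benzene ring, which ends the frame with an acetic acid group. Around C22-C18 of molecule C, C20 bears a chlorine, C21 bears a hydrogen, C24 bears a chlorine and C19 bears a hydrogen. At the saddle point C24 of molecule C faces C21 and C19 faces C20. The twist of one ring against the other of molecule C moves from about 75° through 0° at the saddle to about 70°. These are different molecules, so a gap in barrier need not come from the axis alone. How, then, do the barriers of these molecules rank?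

Barriers count from the first minimum, in gas-phase electronic energy. The first entry is a 13.3 kcal/mol barrier for molecule A. A single starting conformer stands behind each barrier. The second minimum of molecule A sits 1.9 kcal/mol above the first. At the saddle point, where C3 of molecule A meets C9, C5···H9 is down to 2.04 Å. The potential was trained to match ωB97M-V in def2-TZVPD. The calculation next places a saddle point 7.1 kcal/mol above the start for molecule B. The end of molecule B lies at 0.1 kcal/mol against the start, which counts as level. On the edge where C17 of molecule B faces C16, the closest contact at the saddle point is F11···H16 at 1.96 Å. The set ends with a barrier of 18.6 kcal/mol for molecule C. A single saddle point was computed in each molecule, and more may exist. The end of molecule C lies at 0.8 kcal/mol against the start, which counts as level. Where C24 of molecule C passes C21, Cl23···H21 closes to 2.18 Å at the saddle. From the lowest barrier to the highest the order is molecule B, molecule A, molecule C.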